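What is the barrier of this step, when one saddle point seems to carry several different numbers?

Look at the bonds that have to be made in `CS(=O)(=O)[N:2]=[N+:3]=[N-:4].COC(=O)[C:1]#[C:8]C(F)(F)F>>COC(=O)[c:1]1[n:2](S(C)(=O)=O)[n:3][n:4][c:8]1C(F)(F)F`: N2-C1 and N4-C8 form, and no bond breaks. N2 carries the methylsulfonyl group, C1 the ester group and C8 the trifluoromethyl group. The product holds a five-membered ring of two carbons and three nitrogens. As drawn, from left to right, this step is a 1,3-dipolar cycloaddition of an azide to an alkyne.

Between the two molecules and that ring lies one saddle point. How high is it? In which kind of energy, and counted from where? Let us take these questions in turn, beginning with one convention. We start from this: the setting, unless another is named: electronic energy, ωB97M-V/def2-TZVP//B3LYP-D3(BJ)/def2-SVP, the gas phase, with a barrier measured from the separated molecules. The climb to the saddle point is a 15.4 kcal/mol barrier at ωB97M-V/def2-TZVP//B3LYP-D3(BJ)/def2-SVP in the gas phase, in electronic energy, above the separated molecules.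

Now walk through the kinds of energy, one at a time. Zero-point energy comes next, with a 16.3 kcal/mol barrier at ωB97M-V/def2-TZVP//B3LYP-D3(BJ)/def2-SVP in the gas phase, in electronic energy with zero-point energy, above the separated molecules. Enthalpy gives a 15.8 kcal/mol barrier at ωB97M-V/def2-TZVP//B3LYP-D3(BJ)/def2-SVP in the gas phase, in enthalpy, above the separated molecules. The free energy of activation is the free-energy difference between the saddle point and the starting point, the quantity that enters a rate expression. In free energy the climb comes out as a 31.9 kcal/mol barrier at ωB97M-V/def2-TZVP//B3LYP-D3(BJ)/def2-SVP in the gas phase, in free energy (harmonic, 1 atm), above the separated molecules. Next comes the treatment of low modes, which gives a 31.6 kcal/mol barrier at ωB97M-V/def2-TZVP//B3LYP-D3(BJ)/def2-SVP in the gas phase, in free energy (low modes after Grimme, 1 atm), above the separated molecules. The standard state is the remaining choice, and the harmonic treatment then gives a 30.0 kcal/mol barrier at ωB97M-V/def2-TZVP//B3LYP-D3(BJ)/def2-SVP in the gas phase, in free energy (harmonic, 1 M), above the separated molecules. With the low modes treated as well, the calculation reaches a 29.7 kcal/mol barrier at ωB97M-V/def2-TZVP//B3LYP-D3(BJ)/def2-SVP in the gas phase, in free energy (low modes after Grimme, 1 M), above the separated molecules.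

Now the zero. From where is the count taken? Counted from the complex of the two partners the barrier in electronic energy at B3LYP-D3(BJ)/def2-SVP in the gas phase is 11.6 kcal/mol higher than counted from the separated molecules. One caution: in a basis of this size each partner borrows the other's basis functions once the two are close, which lowers the complex and the transition state by a few kcal/mol against the separated molecules (basis-set superposition). Let us go back to the first question, how high the saddle point stands. The climb is a 23.0 kcal/mol barrier at ωB97M-V/def2-TZVP//B3LYP-D3(BJ)/def2-SVP in the gas phase, in electronic energy, above the complex of the two partners. In free energy it is a 26.3 kcal/mol barrier at ωB97M-V/def2-TZVP//B3LYP-D3(BJ)/def2-SVP in the gas phase, in free energy (harmonic, 1 atm), above the complex of the two partners.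

Where does the step lead? The step shows a -60.8 kcal/mol reaction energy at B3LYP-D3(BJ)/def2-SVP in the gas phase, in electronic energy, between the minima at the two ends of the path. The path has a -61.8 kcal/mol reaction energy at ωB97M-V/def2-TZVP//B3LYP-D3(BJ)/def2-SVP in the gas phase, in electronic energy, between the minima at the two ends of the path.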